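Question: for the cycloaddition `C/[CH:1]=[CH:8]/[CH:9]=[CH:2]/CO.O=C/[CH:3]=[CH:7]/Cl>>C[C@H:1]1[CH:8]=[CH:9][C@@H:2](CO)[C@H:7](Cl)[C@H:3]1C=O`, how high is the barrier, and how does the number differ from one level of theory to another?

Answer. Start with the groups as drawn. In the diene `C/[CH:1]=[CH:8]/[CH:9]=[CH:2]/CO`, C1 carries a methyl group and C2 carries a hydroxymethyl group; C8 and C9 lie between them and bear only hydrogen. In the second reactant `O=C/[CH:3]=[CH:7]/Cl`, C3 carries the aldehyde group and C7 carries the chlorine atom. The product `C[C@H:1]1[CH:8]=[CH:9][C@@H:2](CO)[C@H:7](Cl)[C@H:3]1C=O` is a six-membered carbocycle. Reading the two sides against each other gives the bond changes. C1-C3 forms and C2-C7 forms. C8-C9 rises to a double bond. C1-C8 drops to a single bond, C9-C2 drops to a single bond, and C3-C7 drops to a single bond. The methyl-bearing carbon thus ends up next to the aldehyde-bearing carbon, and the hydroxymethyl-bearing carbon next to the chlorine-bearing carbon. At the saddle point the reacting atoms form a ring of six atoms, the diene is s-cis and the approach is endo.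

What does this cost, what does it give back, and what does each of the other levels make of the same structures? A convention comes before any energy: the level is B3LYP-D3(BJ)/def2-SVP in the gas phase and the energies are given in electronic energy, unless something else is named; a barrier is counted from the separated molecules. The saddle point and the minima on both sides were optimised there, and every other level is a single point on those structures.

The optimisation level itself yields a barrier in electronic energy above the separated molecules at B3LYP-D3(BJ)/def2-SVP in the gas phase that comes to 6.4 kcal/mol. The step ends with a -42.9 kcal/mol reaction energy in electronic energy between the separate, relaxed molecules of the two sides at B3LYP-D3(BJ)/def2-SVP in the gas phase.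

Next in the order of names comes a barrier in electronic energy above the separated molecules at B3LYP/6-31G(d)//B3LYP-D3(BJ)/def2-SVP in the gas phase that comes to 20.9 kcal/mol. As for the difference, set against B3LYP-D3(BJ)/def2-SVP, B3LYP/6-31G(d)//B3LYP-D3(BJ)/def2-SVP raises the barrier, counted from the separated molecules, by 14.5 kcal/mol, both in electronic energy in the gas phase. Its companion is a -28.9 kcal/mol reaction energy in electronic energy between the separate, relaxed molecules of the two sides at B3LYP/6-31G(d)//B3LYP-D3(BJ)/def2-SVP in the gas phase.

With another functional name and the same basis set name, the calculation finds a barrier in electronic energy above the separated molecules at M06-2X/6-31G(d)//B3LYP-D3(BJ)/def2-SVP in the gas phase that comes to 9.4 kcal/mol. Here set against B3LYP-D3(BJ)/def2-SVP, M06-2X/6-31G(d)//B3LYP-D3(BJ)/def2-SVP raises the barrier, counted from the separated molecules, by 3.0 kcal/mol, both in electronic energy in the gas phase. Reactants and product are separated by a -48.7 kcal/mol reaction energy in electronic energy between the separate, relaxed molecules of the two sides at M06-2X/6-31G(d)//B3LYP-D3(BJ)/def2-SVP in the gas phase.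

The triple-zeta single point has a barrier in electronic energy above the separated molecules at M06-2X/def2-TZVP//B3LYP-D3(BJ)/def2-SVP in the gas phase that comes to 14.2 kcal/mol. For this one, set against B3LYP-D3(BJ)/def2-SVP, M06-2X/def2-TZVP//B3LYP-D3(BJ)/def2-SVP raises the barrier, counted from the separated molecules, by 7.8 kcal/mol, both in electronic energy in the gas phase. It comes with a -40.8 kcal/mol reaction energy in electronic energy between the separate, relaxed molecules of the two sides at M06-2X/def2-TZVP//B3LYP-D3(BJ)/def2-SVP in the gas phase.

The remaining level returns a barrier in electronic energy above the separated molecules at ωB97X-D/def2-TZVP//B3LYP-D3(BJ)/def2-SVP in the gas phase that comes to 17.4 kcal/mol. Beside it stands a -40.6 kcal/mol reaction energy in electronic energy between the separate, relaxed molecules of the two sides at ωB97X-D/def2-TZVP//B3LYP-D3(BJ)/def2-SVP in the gas phase. Finally, set against B3LYP-D3(BJ)/def2-SVP, ωB97X-D/def2-TZVP//B3LYP-D3(BJ)/def2-SVP raises the barrier, counted from the separated molecules, by 10.9 kcal/mol, both in electronic energy in the gas phase.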